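Two bonds have to be made in `FC(F)(F)[C:1]#[N+:3][O-:6].COC[CH:9]=[CH2:8]>>COC[C@@H:9]1[O:6][N:3]=[C:1](C(F)(F)F)[CH2:8]1`: C1-C8 and O6-C9. Every pair of atoms bonded in the reactants stays bonded in the product, so nothing is broken outright, and the remaining changes are changes of bond order. C1-N3 drops to a double bond from the triple bond drawn in the left-hand molecule. C8-C9 drops to a single bond from the double bond of the terminal alkene. O6-N3 is drawn as a single bond on both sides of the arrow.

The left-hand molecule offers a chain of three atoms, C1, N3 and O6. C1 carries the trifluoromethyl group, N3 bears a formal positive charge and O6 a formal negative one. The alkene offers C8, a methylene end, and C9, which carries the methoxymethyl group. The new bonds join the two ends of the chain to the two alkene carbons: C1 takes C8 and O6 takes C9. The oxygen of the chain thus ends up on the carbon with the side chain, and the carbon with the trifluoromethyl group ends up on the methylene end.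

The product has a five-membered ring, read round as C9, O6, N3, C1 and C8. Every atom in it is drawn neutral. C1 keeps its trifluoromethyl group, C8 is a ring methylene between C1 and C9, and C9 is drawn as a stereocentre of one configuration. The ether oxygen and its methyl group stand outside the labelled atoms and keep their bonds. All atoms of both reactants are found in the product, and no hydrogen changes place. C1-C8 and O6-C9 form in the same step. At the saddle point C1, N3, O6, C9 and C8 form a ring of five atoms.

No structure was relaxed in a solvent: each number there rests on single points at the gas-phase geometries and is set against the gas phase; energies are electronic, at B3LYP-D3(BJ)/def2-SVP, the barrier counted from the complex of the two partners; 0.5 kcal/mol or less counts as about the same. For this step the calculation finds a barrier of 11.0 kcal/mol in the gas phase. In the conductor-like model acetonitrile lowers the barrier by 0.1 kcal/mol and toluene leaves it unchanged to the tenth of a kcal/mol: both count as about the same as in the gas phase. In SMD acetonitrile lowers the barrier by 0.2 kcal/mol and toluene raises it by 0.3 kcal/mol: both count as about the same as in the gas phase. For each solvent the two continuum models, the conductor-like one and SMD, give barriers within 0.5 kcal/mol of each other. Charges are IAO charges. The labelled atoms are C1, N3 and O6 of the left-hand molecule and C8 and C9 of the alkene as drawn, with C1-C8 and O6-C9 forming between them, C1-N3 dropping to a double bond and C8-C9 dropping to a single bond. Signs aside, the labelled atoms bear 0.19 e less charge at the transition state than at the reactant end of the path. Take 100 steps computed alike whose labelled atoms bear over 0.10 e less charge, signs aside, at the transition state: acetonitrile in the conductor-like model lowers the barrier in 31 of them, leaves it about the same in 36 and raises it in 33; this step is among the 36 with about the same barrier; in SMD acetonitrile leaves this step's barrier about the same.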